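How high is the barrier between these two molecules and their triazole? Take the reaction as drawn, with labels on the reacting atoms: `Cc1ccc(CNCc2cccc(NC(=O)NC[C:2]#[CH:7])c2)cc1.COc1ccc([N:4]=[N+:3]=[N-:9])cc1>>COc1ccc(-[n:4]2[cH:7][c:2](CNC(=O)Nc3cccc(CNCc4ccc(C)cc4)c3)[n:9][n:3]2)cc1`. This is a cycloaddition of an azide to a terminal alkyne that gives the 1,4-triazole.

Begin with what you can read off the drawing yourself. In the substrate, C2 and C7 are the two carbons of the triple bond. C7 carries one hydrogen and no other group. C2 carries a methylene group, and behind that methylene come a urea group, a benzene ring, a secondary amine and a second benzene ring bearing a methyl group. In the anisyl azide, N4 is bonded to the benzene ring that carries the methoxy group, N3 is the middle nitrogen, and N9 is the terminal nitrogen, with no group on it.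

Which bonds have to form? Two: C7-N4 forms and C2-N9 forms. And what has to break? No bond is drawn as breaking: in the product C7 stays bonded to C2, N4 to N3, and N3 to N9. The triazole you get is a five-membered ring.

Now you have questions to put to the transition state. How long are the two new bonds there? What has become of the bonds that the partners bring with them? Which partner gives up charge?

One note on terms: the charges and the Wiberg bond orders are those of GFN2-xTB. The neural network potential OrbMol v2 provided the coordinates and energies. The potential was built to copy ωB97M-V/def2-TZVPD. Geometries and energies both carry a correction from a small network trained on like steps at the potential's target DFT level.

Are the two new bonds equally long? C2-N9 at the saddle, 2.17 Å, is longer than C7-N4, 2.13 Å. Set beside these, the triazole has C7-N4 at 1.35 Å at the path's end and C2-N9 at 1.36 Å at the product end of the path.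

What do the new contacts amount to as bonds? The calculation finds C7-N4 with a bond order of 0.24 at the transition state and C2-N9 with a bond order of 0.26. And the bonds the partners bring? The alkyne part shows C7-C2 with a bond order of 2.59, and the azide part shows N4-N3 with a bond order of 1.45 and N3-N9 with a bond order of 2.06.

Who gives, and who receives? The substrate has given up electron density at the saddle point, and the anisyl azide has taken up electron density at the saddle point.

You are ready for the energies now. For all that comes next, gas-phase electronic energy is meant, measured from the complex of both partners.

So how high is it? The two partners face an activation barrier of 28.3 kcal/mol. And where does the step finish? It closes with an energy change of -66.0 kcal/mol from start to end of the path. Just one starting conformer and arrangement of the partners was followed.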